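The first starting molecule, `FC(F)(F)[C:2]([CH:4]=[CH2:5])=[O:9]`, is a vinyl ketone. Its carbonyl carbon C2 bears a trifluoromethyl group and is double-bonded to O9, and the vinyl unit C4 and C5 is attached to C2, with C5 as the methylene end. The second molecule, `C1C[CH:8]=[CH:1]O1`, is a five-membered ring holding one oxygen and one double bond, C8-C1. C1 is bonded directly to the ring oxygen, and C8 is bonded to a ring methylene group.

The chain C5, C4, C2, O9 can close a ring of six reacting atoms with C8 and C1, and the fork lies in which end meets which. On path 1 and path 2, C5-C8 forms and O9-C1 forms, which leaves C1 bonded to two oxygen atoms in the product `FC(F)(F)[C:2]1=[CH:4][CH2:5][C@H:8]2CCO[C@H:1]2[O:9]1`. On path 3 and path 4, C5-C1 forms and O9-C8 forms, as in `FC(F)(F)[C:2]1=[CH:4][CH2:5][C@H:1]2OCC[C@H:8]2[O:9]1`. On every path C5-C4 drops to a single bond, C4-C2 rises to a double bond, C2-O9 drops to a single bond, and the former double bond of the five-membered ring drops to a single bond. Within each way of joining, one transition state is endo and one is exo: path 1 and path 3 are endo, path 2 and path 4 are exo.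

The forecaster reasoned that the trifluoromethyl group would draw electron density out of the four-atom partner, and that the ring oxygen would push density into the double bond of the other partner. It reasoned that charge would flow from the cyclic ether into the ketone. In the forecaster's view C8 would be the nucleophilic carbon, and C1 would best carry developing positive charge. The forecaster judged that joining C5 to C8 and O9 to C1 would suit both partners, and that the opposite joining would work against them. The forecaster thought that an endo arrangement would gain from contact between the ring oxygen and the ketone framework.

For what follows, energies are given in electronic energy at ωB97M-V/def2-TZVP//B3LYP-D3(BJ)/def2-SVP in the gas phase, unless something else is named, and a barrier is counted from the separated molecules. On the ranking, the blind forecast that the barriers would rise in the order path 1, path 2, path 3 and path 4 holds as far as the calculation tells them apart: in rising order of the barrier in electronic energy above the separated molecules at ωB97M-V/def2-TZVP//B3LYP-D3(BJ)/def2-SVP in the gas phase: path 1, 12.5 kcal/mol; path 2, 14.0 kcal/mol; path 4, 20.6 kcal/mol, and path 3, 21.1 kcal/mol, about the same. Across the series the calculation gives a range of 8.6 kcal/mol between the lowest and the highest value of the barrier in electronic energy above the separated molecules at ωB97M-V/def2-TZVP//B3LYP-D3(BJ)/def2-SVP in the gas phase in the series. For the two paths that make C5-C8 and O9-C1, the barrier in electronic energy above the separated molecules at ωB97M-V/def2-TZVP//B3LYP-D3(BJ)/def2-SVP in the gas phase of path 2 lies 1.5 kcal/mol above that of path 1, and path 1 is favoured over path 2, of the paths computed.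

What sets the four transition states apart can be asked of the bonds and of the charges; charges are IAO charges and bond orders are Wiberg bond orders in the IAO basis, at B3LYP-D3(BJ)/def2-SVP. Concerning their position along the reaction, the transition state is early in all four paths. On the two new bonds of path 1, C5-C8 is further along than O9-C1 at the transition state of path 1, and at the transition state of path 2, C5-C8 is further along than O9-C1. The evenness of all bond changes is set side by side, in rising order of the synchronicity at the transition state: path 1, 0.50; path 2, 0.56; path 3, 0.83, and path 4, 0.86, about the same. The two carbons of the five-membered ring carry, in the optimised structure, -0.19 e on C8 at the transition state of path 1 and 0.16 e on C1. The corresponding saddle point of the other joining has 0.05 e on C1 at the transition state of path 3 and -0.06 e on C8. The carbonyl oxygen can be compared over all members, in rising order of the charge on O9 at the transition state: path 1, -0.47 e, and path 2, -0.46 e, about the same; path 3, -0.43 e, and path 4, -0.43 e, about the same. Does the charge on O9 go along with the barrier here?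

Among the four paths, in every pair that differs in both, the lower barrier in electronic energy above the separated molecules at ωB97M-V/def2-TZVP//B3LYP-D3(BJ)/def2-SVP in the gas phase goes with the more negative charge on O9 at the transition state; in one further pair the barrier differs though that charge does not.

Now the reaction energies.

Among the four paths, in every pair that differs in both, the lower barrier in electronic energy above the separated molecules at ωB97M-V/def2-TZVP//B3LYP-D3(BJ)/def2-SVP in the gas phase goes with the lower reaction energy between the separate, relaxed molecules of the two sides; in one further pair the barrier differs though the reaction energy does not.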